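Here is what we have on the board: `CC[C:2]1=[C:9](C)[CH2:7]O[CH2:4]1>>CC[c:2]1[c:9](C)[cH:7]o[cH:4]1.[H][H]`. The ring has five members, with the oxygen between C4 and C7. C4 carries H4 and C7 carries H7, and these two hydrogens are the ones that leave. Next door sit the alkene carbons: C2, bonded to C4, bears the ethyl group, and C9, bonded to C7, bears the methyl group.

As drawn, from left to right, this step is a loss of dihydrogen from a five-membered ring (a 1,4-elimination across the ring). As we draw it, H7-H4 forms, while H7-C7 and C4-H4 break. In the product ring C7-C9 and C2-C4 gain double-bond character, and C9-C2 drops to a single bond.

What would one expect from the structures alone? The forecaster reasoned that C4-H4 and H7-C7 must break at once, and that H7-H4 would form only late. The forecaster expected the aromatic product ring to lower the barrier somewhat. The forecaster judged that the ethyl and methyl groups would change little, since they stand on the alkene carbons and not on the reacting carbons. The forecaster reasoned that the bonds lost and the bonds and ring gained would leave the enthalpy somewhat uphill. It also expected the electronic reaction energy to be more uphill than the enthalpy because two stretching vibrations would disappear. That should make the number clearly positive.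

On to the energies. Barriers are counted from the reactant at its lowest located minimum; unless something else is named they are given in electronic energy, in the gas phase, at ωB97M-V/def2-TZVP//B3LYP-D3(BJ)/def2-SVP. For the climb to the saddle point, the calculation gives a 54.8 kcal/mol barrier in electronic energy above the reactant at its lowest located minimum at ωB97M-V/def2-TZVP//B3LYP-D3(BJ)/def2-SVP in the gas phase. The blind forecast of 50.0 kcal/mol for the barrier in electronic energy above the reactant at its lowest located minimum at ωB97M-V/def2-TZVP//B3LYP-D3(BJ)/def2-SVP in the gas phase came out 4.8 kcal/mol too low.

Kinds of energy come next. Zero-point energy is the vibrational energy that a molecule keeps even in its lowest state. With that term on the board we have a 50.2 kcal/mol barrier in electronic energy with zero-point energy above the reactant at its lowest located minimum at ωB97M-V/def2-TZVP//B3LYP-D3(BJ)/def2-SVP in the gas phase. Next on the board is a 49.8 kcal/mol barrier in enthalpy above the reactant at its lowest located minimum at ωB97M-V/def2-TZVP//B3LYP-D3(BJ)/def2-SVP in the gas phase. Then comes a 50.7 kcal/mol barrier in free energy (harmonic, 1 atm) above the reactant at its lowest located minimum at ωB97M-V/def2-TZVP//B3LYP-D3(BJ)/def2-SVP in the gas phase. The low modes get their own treatment in a 50.7 kcal/mol barrier in free energy (low modes after Grimme, 1 atm) above the reactant at its lowest located minimum at ωB97M-V/def2-TZVP//B3LYP-D3(BJ)/def2-SVP in the gas phase. The other standard state gives a 50.7 kcal/mol barrier in free energy (harmonic, 1 M) above the reactant at its lowest located minimum at ωB97M-V/def2-TZVP//B3LYP-D3(BJ)/def2-SVP in the gas phase. With both choices made we write a 50.7 kcal/mol barrier in free energy (low modes after Grimme, 1 M) above the reactant at its lowest located minimum at ωB97M-V/def2-TZVP//B3LYP-D3(BJ)/def2-SVP in the gas phase.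

Let us keep the same geometries and change the method. Keeping the structures of the saddle point and of the minima on both sides as B3LYP-D3(BJ)/def2-SVP gave them, the barrier in electronic energy above the reactant at its lowest located minimum in the gas phase is 51.7 kcal/mol at B3LYP-D3(BJ)/def2-SVP, 56.5 kcal/mol at B3LYP/6-31G(d), 55.0 kcal/mol at B3LYP-D3(BJ)/6-31G(d) and 54.8 kcal/mol at ωB97M-V/def2-TZVP. We turn to the differences from the geometry's own level. Set against B3LYP-D3(BJ)/def2-SVP, B3LYP/6-31G(d)//B3LYP-D3(BJ)/def2-SVP raises the barrier, counted from the reactant at its lowest located minimum, by 4.8 kcal/mol, both in electronic energy in the gas phase. Likewise, set against B3LYP-D3(BJ)/def2-SVP, B3LYP-D3(BJ)/6-31G(d)//B3LYP-D3(BJ)/def2-SVP raises the barrier, counted from the reactant at its lowest located minimum, by 3.3 kcal/mol, both in electronic energy in the gas phase.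

Where does the step lead? The step has a reaction energy in electronic energy between the minima at the two ends of the path at ωB97M-V/def2-TZVP//B3LYP-D3(BJ)/def2-SVP in the gas phase that comes to 14.6 kcal/mol. We also note a reaction energy in electronic energy between the minima at the two ends of the path at B3LYP-D3(BJ)/def2-SVP in the gas phase that comes to 13.0 kcal/mol. We also write a reaction energy in electronic energy between the separate, relaxed molecules of the two sides at ωB97M-V/def2-TZVP//B3LYP-D3(BJ)/def2-SVP in the gas phase that comes to 15.7 kcal/mol. The blind forecast of 14.0 kcal/mol for the reaction energy in electronic energy between the separate, relaxed molecules of the two sides at ωB97M-V/def2-TZVP//B3LYP-D3(BJ)/def2-SVP in the gas phase came out 1.7 kcal/mol too low, which counts as a hit.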